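What does the barrier of this step come to in two kinds of calculation, how does it stand among steps of its kind, and what do I allow for on the next one?

Let us start with what sits on and next to the reacting atoms in the drawing, `C[C@H:6]1C[NH:4][C:3](=O)[O:1]1>>C[C@H:6]1C[NH:4]1.O=[C:3]=[O:1]`: C6 is a stereocentre bearing a methyl group and a hydrogen, N4 bears a hydrogen, and C3 bears a carbonyl oxygen. The steps classed with this one are steps that start from one molecule, taken from two public data sets and computed anew; they share one pattern of bonds with it: a carbon-nitrogen bond forms, a carbon-nitrogen bond breaks, a carbon-oxygen bond breaks and a carbon-oxygen single bond becomes a double bond. The sorting looks at the changing bonds and at which of them share an atom, at nothing beyond in the molecule; the members hold up to 10 non-hydrogen atoms.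

Now take the molecule itself. The reactant, `C[C@H:6]1C[NH:4][C:3](=O)[O:1]1`, is a five-membered cyclic carbamate. Its carbonyl carbon C3 is held between O1 and N4, a methylene group joins N4 to C6, and C6 is bonded to O1. All three species are drawn neutral. In this step C6-O1 breaks and N4-C3 breaks, while C6-N4 forms and C3-O1 rises to a double bond. At the saddle point the reacting atoms C6, N4, C3 and O1 form a ring of four atoms. The products are `C[C@H:6]1C[NH:4]1`, an aziridine whose new three-membered ring is closed by the bond from N4 to C6, and `O=[C:3]=[O:1]`, carbon dioxide, in which C3 now bears two double bonds to oxygen, one of them to O1.

Gas phase, electronic energies, barriers from the minimum at the reactant end of the path; the geometries come from B3LYP-D3(BJ)/def2-SVP. -1.3 kcal/mol: by so much this step's barrier moves from M06-2X/def2-TZVP, 76.8 kcal/mol, to ωB97M-V/def2-TZVP, 75.5 kcal/mol. The 128 steps of its class computed alike show -2.5 kcal/mol in the median for that change, eight of ten between -3.8 kcal/mol and -1.5 kcal/mol: this step lies over the upper end of that span. For a next step computed alike expect the barrier at ωB97M-V/def2-TZVP within 1.3 kcal/mol of its barrier at M06-2X/def2-TZVP plus the class's median: the sum lay that near in eight of ten or more of the steps counted. If nothing is added, this step's barrier at M06-2X/def2-TZVP is 1.3 kcal/mol off the one at ωB97M-V/def2-TZVP; with the median added the sum reads 74.3 kcal/mol and misses by 1.2 kcal/mol: within the allowance; the allowance is the greater distance from the median to an end of the span, so a step past the end nearer the median may still lie within it. This step belongs to the 128 steps counted.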